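`[Cu:4]<-1(<-[P:3](C(C)C)(C(C)C)C(C)C)(<-[CH:5]#[C:1]1Cc1c(cc(N/C=N/Oc2ccc(cc2)C)cc1Cl)Cl)[B:2]1OCCO1`

The organic partner, to take your question about where the boron goes, is a terminal alkyne held side-on on Cu4 through C1 and C5. Here is the step: `[Cu:4]<-1(<-[P:3](C(C)C)(C(C)C)C(C)C)(<-[CH:5]#[C:1]1Cc1c(cc(N/C=N/Oc2ccc(cc2)C)cc1Cl)Cl)[B:2]1OCCO1>>[Cu:4](<-[P:3](C(C)C)(C(C)C)C(C)C)/[C:1](Cc1c(cc(N/C=N/Oc2ccc(cc2)C)cc1Cl)Cl)=[CH:5]\[B:2]1OCCO1`

The step is an insertion of an alkyne into a copper-boron bond that leaves copper on the inner carbon. C5 carries only a hydrogen, and C1 carries a methylene that leads to a benzene ring with a chlorine on each side of the attachment point. Across that ring, a chain of nitrogen, carbon, nitrogen and oxygen runs out to a second benzene ring bearing a methyl group. The ligands on Cu4 at the start include triisopropylphosphine and a boryl group. B2 sits in a ring closed by two oxygens and an ethylene bridge. Which atoms move? In the drawing C5-B2 forms while Cu4-B2 and Cu4-C5 break. In the drawing of the end, Cu4 holds C1 of a carbon-carbon double bond, while C5 holds B2 and its hydrogen, and the phosphine stays on the metal throughout.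

A neural network potential named OrbMol v2 produced both geometries and energies. A second stage followed. OrbMol v2 was fitted to ωB97M-V/def2-TZVPD; a small network trained at that level on like steps corrected energies and geometries alike. Which spin state do the points carry? All three points were computed with paired spins, as a singlet. And what about the opposite orientation of the alkyne? The direction of addition was set by the drawing and not found by the calculation, and the direction with Cu4 on C5 is not told here.

Does B2 let go of the metal early? Cu4-B2 passes from 2.02 Å in the reactant form to 2.01 Å at the saddle. Does C5 leave with it? Cu4-C5 is 1.90 Å in the transition state, against 1.91 Å in the reactant form and 2.87 Å in the product form. What happens to the alkyne itself? C1-C5 goes from 1.26 Å through 1.29 Å at the saddle point to 1.35 Å. At the transition state Cu4-C1 reads 1.96 Å; it is 1.98 Å in the reactant form and 1.94 Å in the product form. In the reactant form Cu4-P3 is 2.23 Å, at the transition state 2.19 Å, in the product form 2.22 Å. How far along is the new bond at the saddle point? No length is given for C5-B2 at the saddle, where the method is less sure. C5-B2 is 1.53 Å in the product form.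

Now for the energies. The measure is gas-phase electronic energy, from the first minimum. The insertion has a 4.6 kcal/mol barrier. The barrier rests on one starting conformer. The end lies 42.2 kcal/mol below the start. The other steps of the cycle were left out.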